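Let us put the drawing on the board: `Cn1c2c(c3ccccc31)[C@H]1c3ccccc3[C@@]1([OH:5])CC2.CC(C)[C:7](=O)[n+:3]1ccc(N2CCCC2)cc1.CC(C)[C:4](=O)[O-:2]>>CC(C)[C:7](=O)[O:5][C@]12CCc3c(c4ccccc4n3C)[C@H]1c1ccccc12.CC(C)[C:4](=O)[OH:2].c1c[n:3]ccc1N1CCCC1`.

The step is an acyl transfer from an acyl pyridinium ion to an alcohol, with a carboxylate taking the proton.

On the left, H5 sits on O5 of the substrate. The substrate's hydroxyl group stands on a carbon of a four-membered ring, and that carbon bears no hydrogen. C7, the carbonyl carbon of the isobutyryl group, is bonded to N3, the ring nitrogen with the formal positive charge. The isobutyrate carries its negative charge on O2. On the right, O5 carries the acyl group, the former H5 sits on O2, and N3 stands as a neutral ring nitrogen. In the drawing, O5-C7 and H5-O2 form, while C7-N3 and O5-H5 break.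

Before any number goes up, we listen to a forecaster. The forecaster saw the structures, the changing bonds, the method and the questions, but no number. It reasoned that the step would give up part of the attraction between the isobutyrate and the cation, and that this would raise the barrier. The forecaster argued that a very strong electrophile and a strongly basic carboxylate should pull the other way. It also expected charge neutralisation in the gas phase to help drive the step. The forecaster thought the tertiary alcohol and the branching next to the carbonyl should add to the barrier, and that the four-membered ring should expose the oxygen more than an open alcohol would. The forecaster weighed these and guessed a value for the barrier.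

For the saddle point, the forecaster pictured C7 as substantially pyramidalised. It expected O5-C7 to be well developed but longer than a normal ester single bond. The forecaster reasoned that the oxygen would be nucleophilic enough only once the carboxylate had drawn H5 toward itself. It expected O5-H5 to be clearly stretched.

Now we turn to the calculation. The source of both geometries and energies is OrbMol v2, a neural network potential. The potential was fitted to ωB97M-V with def2-TZVPD. Each electronic energy carries a correction from a small network taught on like steps at the potential's target DFT level. Barriers count from the starting minimum, as gas-phase electronic energy; at the reactant end the molecules lie together as one complex.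

For the step as a whole we have a -15.2 kcal/mol reaction energy, between the two end minima, with the products together as one complex. And how high is the climb? The calculation finds a 9.2 kcal/mol barrier, and the blind forecast of 15.0 kcal/mol for the barrier ended up 5.8 kcal/mol too high. The barrier counts from one arrangement and conformer of the partners, and a lower one may exist.

On to the bonds. GFN2-xTB gave the Wiberg bond orders.

Take O5-C7. We find an O5-C7 length of 1.96 Å at the saddle, and the guess of 1.70 Å for O5-C7 was 0.26 Å too short. In the same picture we have an O5-C7 bond order of 0.33. Beside these goes O5-C7 measuring 1.36 Å at the path's product end.

For the bond to the pyridine nitrogen we write C7-N3 measuring 1.48 Å at the path's reactant end and C7-N3 measuring 1.53 Å at the saddle point. With them stands a C7-N3 bond order of 0.81.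

On the isobutyrate we note a C4-O2 bond order of 1.27. For the proton's new partner there is an H5-O2 bond order of 0.59, with an H5-O2 length of 1.09 Å at the transition state. Next to that we write H5-O2 measuring 0.98 Å in the path's last minimum.

That leaves the bond the proton gives up. We write O5-H5 measuring 1.01 Å at the path's start. Then comes an O5-H5 bond order of 0.24 at the saddle point. Beside it stands O5-H5 measuring 1.36 Å at the transition state, and the forecast of 1.18 Å for O5-H5 lay 0.18 Å too short. Electronic energies hold no zero-point energy, while a hydrogen moves in this step. The path ends with the pyridine off the carbon, and a shallow adduct in between cannot be ruled out at the reference level.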